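`c1ccc(S[C:7]([O:6][CH2:2][CH:9]=[CH2:3])=[S:4])nc1`

S4-C3 is the bond to be made and O6-C2 the bond to be broken in `c1ccc(S[C:7]([O:6][CH2:2][CH:9]=[CH2:3])=[S:4])nc1>>c1ccc(S[C:7](=[O:6])[S:4][CH2:3][CH:9]=[CH2:2])nc1`. As drawn, from left to right, this step is a [3,3] rearrangement of an O-allylic thiono compound to the S-allylic thiolo compound, drawn as one step. The reactant is a dithiocarbonate. In it, C7 bears S4 by a double bond, O6 by a single bond, and an unlabelled sulfur atom that links it to the carbon next to nitrogen in a pyridine ring. O6 carries an allyl group, in which C2 is the methylene carbon attached to oxygen, C9 the middle carbon with one hydrogen, and C3 the terminal methylene carbon. In the product, S4 carries the allyl group through C3, and C2 is the terminal methylene carbon. The new S4-C3 bond joins the sulfur to the other end of the allyl chain from O6. C7-O6 rises to a double bond and S4-C7 drops to a single bond. C2-C9 rises to a double bond and C9-C3 drops to a single bond. The product is also a dithiocarbonate, with O6 as the carbonyl oxygen on C7. The geometries are those optimised in the gas phase, and a solvent model enters by single-point energies on them; barriers are told in electronic energy, at B3LYP-D3(BJ)/def2-SVP; every barrier is taken from the reactant at its lowest located minimum. This step has a barrier of 22.8 kcal/mol in the gas phase and one of 21.7 kcal/mol in a conductor-like polarizable continuum model of acetonitrile, a shift of -1.1 kcal/mol with the change of medium. In the class as counted, 367 steps, the same change of medium shifts the barrier by -1.6 kcal/mol in the median, and by -2.5 kcal/mol to -0.5 kcal/mol in eight of ten; this step is one of the counted; it lies within that span. If a further step of this class is in question, take 1.6 kcal/mol off its barrier in the gas phase to estimate the one in the conductor-like model of acetonitrile; the margin that goes with the estimate is 1.1 kcal/mol, the span's greatest distance from the median; the margin takes up the spread of the shift: how near a continuum model comes to a real solvent is another matter; the margin of this class is larger than half of its median shift (1.1 kcal/mol against 1.6 kcal/mol): in eight of ten counted steps the barrier shifts the same way, by -2.5 kcal/mol at one end and -0.5 kcal/mol at the other. Carried out on this step, the rule gives 22.8 kcal/mol less 1.6 kcal/mol, that is 21.2 kcal/mol; computed in the conductor-like model of acetonitrile, the barrier is 21.7 kcal/mol; the two lie 0.5 kcal/mol apart, inside the margin; with nothing taken off the gap would be 1.1 kcal/mol.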